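Question: what does the transition state of the step `CS[C:6](=[S:8])[O:9][CH2:1]/[CH:2]=[CH:5]/C(=O)C(F)(F)F>>CS[C:6]([S:8][C@@H:5](C(=O)C(F)(F)F)[CH:2]=[CH2:1])=[O:9]` look like, and what does it cost to reach it?

As drawn, from left to right, this step is a [3,3] rearrangement of an O-allylic thiono compound to the S-allylic thiolo compound, drawn as one step.

Answer. In the reactant, C6 carries the methylthio group, the double-bonded sulfur S8 and the oxygen O9. O9 is joined to the methylene carbon C1, C1 is joined to C2, and C2 is tied by a double bond to C5. C5 bears a carbonyl group, and that carbonyl carbon holds a trifluoromethyl group. Two bonds must form or break: S8-C5 forms and O9-C1 breaks. In the same step C6-O9 rises to a double bond, S8-C6 drops to a single bond, C1-C2 rises to a double bond and C2-C5 drops to a single bond. The carbon that receives S8 is the one bearing the carbonyl group.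

In the calculation, the reacting atoms form a ring of six atoms, and at the saddle point that ring is a boat. How long are the two bonds there? The optimised structure has 2.57 Å for S8-C5 and 1.95 Å for O9-C1 at the transition state. The ends of the path supply the reference, an O9-C1 distance of 1.43 Å at the reactant end of the path and an S8-C5 distance of 1.86 Å at the product end of the path. The structure has a single imaginary frequency of 360i cm-1. Which bond carries that motion? O9-C1 makes up 78% of the stretching of the two forming and breaking bonds in the imaginary mode, and S8-C5 makes up 22% of the stretching of the two forming and breaking bonds in the imaginary mode.

How far has each bond come? By bond order is meant the Wiberg bond order in the IAO basis, by charge the IAO charge, at B3LYP-D3(BJ)/def2-SVP. The saddle point has S8-C5 with a bond order of 0.29 at the transition state and O9-C1 with a bond order of 0.39. S8-C5 has made 31% of its change in bond order, and O9-C1 has made 57% of its change in bond order. Which of the two has come further? At the transition state, S8-C5 is less advanced than O9-C1. Where does this structure lie between reactant and product? On average the two forming and breaking bonds stand at 44% of their change in bond order at the transition state, and the saddle point is central. Is there an intermediate on the way? The path runs in one stage.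

Does O9 take up charge as it parts from C1? The calculation sets a charge of -0.30 e on O9 at the reactant end of the path beside a charge of -0.37 e on O9 at the transition state. For S8, the pair is a charge of -0.18 e on S8 at the reactant end of the path and a charge of -0.15 e on S8 at the transition state.

What remains is the cost. Energies are given in electronic energy at ωB97M-V/def2-TZVP//B3LYP-D3(BJ)/def2-SVP in the gas phase and a barrier is counted from the minimum at the reactant end of the path, unless something else is named. The climb comes out as a barrier of 33.8 kcal/mol at ωB97M-V/def2-TZVP//B3LYP-D3(BJ)/def2-SVP in the gas phase, in electronic energy, above the minimum at the reactant end of the path. Where does the step end? It closes with a -2.0 kcal/mol reaction energy at ωB97M-V/def2-TZVP//B3LYP-D3(BJ)/def2-SVP in the gas phase, in electronic energy, between the minima at the two ends of the path.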